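`c1ccc([C:4]#[N+:7][CH2-:3])cc1.C[C:6]#[CH:2]>>C[C:6]1=[CH:2][CH2:3][N:7]=[C:4]1c1ccccc1`

`C[C:4]#[N+:7][CH2-:3].C[C:6]#[CH:2]>>C[C:4]1=[N:7][CH2:3][CH:2]=[C:6]1C`

The pair shown is made of two reactions of a single class: each time, from left to right as drawn, a 1,3-dipolar cycloaddition of a nitrile ylide to an alkyne.

Both the phenyl member and the methyl member start from the same alkyne, with a methyl group on C6 and a hydrogen on C2, and from a nitrile ylide that has a methylene end at C3, bound to N7, and a triple bond from N7 to C4. On the right-hand side of each reaction stands one molecule, built on a five-membered ring. That ring runs from C4 through N7, C3 and C2 to C6 and back to C4. The right-hand side has two bonds that the left-hand side lacks: C4-C6 forms, and C3-C2 forms. No bond between the labelled atoms is gone: C6-C2 is a triple bond on the left-hand side and a double bond in the ring, and the carbon-nitrogen triple bond of the ylide is a double bond there as well. The one group that is changed sits on C4. In the phenyl member C4 carries a phenyl group, in the methyl member a methyl group. On the left-hand side this group is bound to the ylide carbon that is triply bound to nitrogen; on the right-hand side it is bound to the ring carbon between N7 and C6. On both sides it stands directly on an atom whose bonds change.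

What is compared throughout is the electronic reaction energy at B3LYP-D3(BJ)/def2-SVP; either member's reaction energy is a difference between the separate, relaxed molecules of the two sides: right-hand side less left-hand side; the four numbers rest on the structures optimised in the gas phase; lower means more negative or less positive, and a lower member is named only where the two differ by more than 1.0 kcal/mol. For the reaction energy in the gas phase the calculation returns -90.3 kcal/mol for the phenyl member and -92.4 kcal/mol for the methyl member: the methyl member is lower in reaction energy by 2.1 kcal/mol. The phenyl member has a reaction energy of -89.0 kcal/mol in a conductor-like polarizable continuum model of acetonitrile, the methyl member one of -91.4 kcal/mol; the methyl member's reaction energy is the lower of the two, by 2.4 kcal/mol. Subtracting the phenyl member's reaction energy from the methyl member's gives the energy of a formal exchange: the methyl member's reaction forwards, the phenyl member's backwards. The phenyl member's reaction energy shifts by +1.3 kcal/mol between the gas phase and the conductor-like model of acetonitrile; the methyl member's shifts by +1.0 kcal/mol; the difference reads -2.1 kcal/mol in the gas phase and -2.4 kcal/mol in the conductor-like model of acetonitrile and so changes by 0.3 kcal/mol. For this class the count runs over 330 pairs, which draw on 305 reactions: the median shift of a reaction energy is 1.0 kcal/mol in size, the median change of a difference 0.3 kcal/mol; eight in ten differences change by 0.6 kcal/mol or less; for the 193 pairs that can be ranked in the gas phase, the ranking in the conductor-like model of acetonitrile is the same in 177, reversed in none and too close to call in 16; this pair was itself counted for the class. In the case of one more pair from this class, the difference in the conductor-like model of acetonitrile can be put equal to the one in the gas phase, a rule that is off by 0.6 kcal/mol or less eight times out of ten; in 177 of the 193 ranked pairs the lower member stays the same; single reaction energies are shifted at least twice as much, 1.0 kcal/mol against 0.3 kcal/mol in the median; the 0.6 kcal/mol reflects how the differences scatter, not how accurate the continuum model is. Held against that rule, this pair's difference changes by 0.3 kcal/mol, within the rule's 0.6 kcal/mol; the methyl member stays the lower member, in the gas phase and in the conductor-like model of acetonitrile.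

How often such an estimate holds was counted on some computed cases of the class; for further cases it may hold less often.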